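The reactant `F[c:7]1[cH:9][cH:4][c:13]([O:2][CH2:12][CH:8]=[CH2:3])[cH:11][cH:10]1` is an aryl ether. The ring carbon C13 carries the ether oxygen O2, and O2 carries an allyl chain that runs from the methylene carbon C12 through C8 to the terminal alkene carbon C3. C4 is a ring carbon next to C13 and bears a hydrogen. Fluorine sits on C7, across the ring from C13 and one atom removed from C4. The product `F[C:7]1=[CH:9][C@@H:4]([CH2:3][CH:8]=[CH2:12])[C:13](=[O:2])[CH:11]=[CH:10]1` is a ring ketone in which C4 has become tetrahedral and holds the allyl chain through C3. Two bonds change as drawn: C4-C3 forms and O2-C12 breaks. Around them the pattern of single and double bonds shifts: C13-O2 rises to a double bond, C12-C8 rises to a double bond, and C8-C3 drops to a single bond. The atoms O2, C13, C4, C3, C8 and C12 make up a ring of six reacting atoms, and the transition state has the chair shape.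

From the structures alone, the forecaster reasoned that the carbon-oxygen bond is weak and should stretch readily. It thought that the growing carbonyl character at O2 and C13 would be stabilized, so bond breaking should run ahead of bond making. The forecaster argued that the ring gives up its cyclic conjugation, so the transition state should lie late on the path. The forecaster expected the fluorine to matter little to the barrier, since it thought the substituent remote from the reacting atoms. It assumed that the functional would place such barriers somewhat low, and it guessed the height on those grounds. The forecaster pictured a single passage over one transition state, and it expected no intermediate on the way.

Two conventions are needed to follow the path: barriers are counted from the minimum at the reactant end of the path; unless something else is named they are given in electronic energy, in the gas phase, at B3LYP-D3(BJ)/def2-SVP, and the bond orders are of Wiberg's kind, in the IAO basis. The place to look at the reactant end is the gap between C3 and C4, set against the ether bond. 4% into the stretch of the path in which the bonds change, the electronic energy at B3LYP-D3(BJ)/def2-SVP in the gas phase stands at 12.6 kcal/mol above the minimum at the reactant end of the path; C4-C3 is 2.61 Å long (bond order 0.05), O2-C12 is 1.51 Å long (0.87). The next thing to look at is how the two bonds stand against each other in the middle of the stretch. 50% into that stretch the energy stands at 33.7 kcal/mol; C4-C3 is 2.24 Å long (bond order 0.33), O2-C12 is 2.10 Å long (0.33). Where does the top of the path lie? The calculation places it close by: the transition state lies at 54% of the stretch of the path in which the bonds change. On this question, the blind forecast that the transition state would be late does not hold: judged by how far the bond changes have come, the transition state is central. Do the two bonds change as one? On the sequence, the forecast that O2-C12 would change before C4-C3 along the path holds: along the path C4-C3 lags behind O2-C12. On the form of the profile, the forecast that the path would run in one stage holds: the path runs in one stage. How high is the climb? The calculation gives a 33.8 kcal/mol barrier in electronic energy above the minimum at the reactant end of the path at B3LYP-D3(BJ)/def2-SVP in the gas phase. A second level on the same geometries gives a 39.8 kcal/mol barrier in electronic energy above the minimum at the reactant end of the path at ωB97M-V/def2-TZVP//B3LYP-D3(BJ)/def2-SVP in the gas phase. As for the height, the blind forecast of 31.0 kcal/mol for the barrier in electronic energy above the minimum at the reactant end of the path at B3LYP-D3(BJ)/def2-SVP in the gas phase came out 2.8 kcal/mol too low.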